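`C[CH:9]=[N+:7]=[N-:5].COC(=O)[CH:4]=[C:3](C)C`

Five atoms form the ring in which the bonds change: C9, N7, N5, C4 and C3. I start there and keep those labels in view. The reaction as drawn is `C[CH:9]=[N+:7]=[N-:5].COC(=O)[CH:4]=[C:3](C)C>>COC(=O)[C@@H:4]1[N:5]=[N:7][C@@H:9](C)[C:3]1(C)C`. The step drawn here, read from left to right, is a 1,3-dipolar cycloaddition of a diazo compound to an alkene.

I take the partners one at a time. In the diazo compound, C9 carries a methyl group and one hydrogen. C9 is joined to N7, the central nitrogen, which has the formal positive charge. N5 is the terminal nitrogen and has the formal negative charge. In the alkene, C4 carries one hydrogen and the ester group. C3 carries two methyl groups and no hydrogen. C3 and C4 share a double bond.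

Now the drawn product. Two bonds form: C9-C3 and N5-C4. I walk round the new ring: C4, N5, N7, C9, C3, and back to C4. That makes a ring of five atoms. C3-C4 drops to a single bond. C9-N7 drops to a single bond. N5 and N7 stand side by side in the ring, joined by a double bond. The ester group stays on C4, both methyl groups stay on C3, and the methyl group stays on C9. That settles the structures.

I fix two conventions now. By bond order is meant the Wiberg bond order in the IAO basis. The level is B3LYP-D3(BJ)/def2-SVP in the gas phase and the energies are given in electronic energy, unless something else is named; a barrier is counted from the complex of the two partners.

I follow the path from the reactant end. My eyes stay on two pairs of atoms: C9 with C3, and N5 with C4. What do C9-C3 and N5-C4 show near the start of the stretch? 3% into the stretch of the path in which the bonds change, the electronic energy at B3LYP-D3(BJ)/def2-SVP in the gas phase stands at 8.3 kcal/mol above the complex of the two partners; C9-C3 is 2.64 Å long (bond order 0.07), N5-C4 is 2.70 Å long (0.04).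

Now I turn to the saddle. Where does the transition state lie? The transition state lies at 37% of the stretch of the path in which the bonds change. Judged by how far the bond changes have come, the transition state is early. What do C9-C3 and N5-C4 look like there? 37% into the stretch of the path in which the bonds change, the electronic energy at B3LYP-D3(BJ)/def2-SVP in the gas phase stands at 16.6 kcal/mol above the complex of the two partners; C9-C3 is 2.17 Å long (bond order 0.39), N5-C4 is 2.40 Å long (0.24).

How high is the barrier? The computed saddle point carries a barrier of 16.6 kcal/mol in electronic energy above the complex of the two partners at B3LYP-D3(BJ)/def2-SVP in the gas phase. Beside it stands a barrier of 17.8 kcal/mol in electronic energy above the complex of the two partners at ωB97M-V/def2-TZVP//B3LYP-D3(BJ)/def2-SVP in the gas phase. The path has a single stage.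

I go on past the saddle and look once more at C9-C3 and N5-C4. 99% into the stretch of the path in which the bonds change, the electronic energy at B3LYP-D3(BJ)/def2-SVP in the gas phase stands at 15.9 kcal/mol below the complex of the two partners; C9-C3 is 1.58 Å long (bond order 0.94), N5-C4 is 1.63 Å long (0.88). The point at 99% of that stretch is not the path's end: its energy stands 5.5 kcal/mol above the minimum at the product end of the path. The calculation finds a reaction energy of -21.4 kcal/mol in electronic energy between the minima at the two ends of the path at B3LYP-D3(BJ)/def2-SVP in the gas phase. On the same geometries the more reliable ωB97M-V/def2-TZVP gives this step a reaction energy of -31.0 kcal/mol.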